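What sits on and next to the reacting atoms? Read it off the drawing with me: `O=C1CC[N+:4](=[CH2:6])[N-:2]1.CC[C:1](C)=[CH2:5]>>CC[C@@:1]1(C)[CH2:6][N:4]2CCC(=O)[N:2]2[CH2:5]1`. As drawn, from left to right, this step is a 1,3-dipolar cycloaddition of an azomethine imine to an alkene. Start with the first molecule, `[CH2:6]=[N+:4]1CCC(=O)[N-:2]1`. It is a five-membered ring that holds two bonded nitrogens, N2 and N4. N4 carries the positive charge and a double bond out of the ring to the methylene carbon C6. N2 carries the negative charge and is bonded to the ring's carbonyl carbon, and two methylene groups link that carbonyl carbon back to N4. And the alkene, `[CH2:5]=[C:1](C)CC`? Its C5 end is a bare methylene, while C1 bears a methyl and an ethyl group. Which bonds change? C6-C1 forms and N2-C5 forms, two new bonds. C6-N4 drops to a single bond, and C1-C5 drops to a single bond. What do you get in the product, `CC[C@@:1]1(C)[CH2:6][N:4]2CCC(=O)[N:2]2[CH2:5]1`? A new five-membered ring runs through C1, C6, N4, N2 and C5, and it shares the nitrogen-nitrogen bond with the old ring. Neither nitrogen carries a formal charge there. Every barrier here is an electronic energy at B3LYP-D3(BJ)/def2-SVP; the zero of every barrier is the separated molecules; every structure stays as optimised in the gas phase; a solvent model changes the energy alone. This step's barrier stands at 9.7 kcal/mol in the gas phase and at 14.1 kcal/mol in a conductor-like polarizable continuum model of acetonitrile, a shift of +4.4 kcal/mol with the change of medium. Among the steps counted for the class, 221 in all, the median of the shifts is +3.0 kcal/mol, and +1.4 kcal/mol to +5.1 kcal/mol is the span of eight in ten; this step, itself counted, lies within that span. Where a further step of this class comes in, the barrier in the gas phase plus 3.0 kcal/mol serves as the estimate of the one in the conductor-like model of acetonitrile, plus or minus 2.1 kcal/mol, the farthest that the span runs from its median; what the margin covers is the shift's spread among the counted steps, not a model's error; with 2.1 kcal/mol of margin on 3.0 kcal/mol, eight cases of ten share the sign of the shift, while its size runs from +1.4 kcal/mol to +5.1 kcal/mol. For the step at hand, 9.7 kcal/mol plus 3.0 kcal/mol gives 12.7 kcal/mol; the barrier computed in the conductor-like model of acetonitrile is 14.1 kcal/mol, a distance of 1.4 kcal/mol, inside the margin; with nothing added the gap would be 4.4 kcal/mol.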